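`C[C:9]#[N+:3][O-:2].O=C1C=C(F)C(=O)[CH:6]=[CH:1]1`

A methyl group is bonded to C9, and C1 and C6 each carry one hydrogen and one carbonyl carbon in the reaction `C[C:9]#[N+:3][O-:2].O=C1C=C(F)C(=O)[CH:6]=[CH:1]1>>C[C:9]1=[N:3][O:2][C@H:6]2C(=O)C(F)=CC(=O)[C@@H:1]12`. As drawn, from left to right, this step is a 1,3-dipolar cycloaddition of a nitrile oxide to an alkene. The nitrile oxide is a chain of three atoms, C9, N3 and O2, with C9 triple-bonded to N3, a formal positive charge on N3 and a formal negative charge on O2. Its partner is a fluorinated para-benzoquinone: a six-membered ring with two carbonyl groups opposite each other and two ring double bonds. C1-C6 is the double bond with a hydrogen on each carbon. Fluorine stands on the other double bond, on the carbon bonded to the carbonyl group that also carries C6. C9-C1 forms at the carbon end of the nitrile oxide, and O2-C6 forms at its oxygen end. With these two new bonds, C1-C6 drops to a single bond and C9-N3 becomes a double bond. The product carries no formal charges. A five-membered ring closes through C9, N3, O2, C6 and C1, fused to the six-membered ring at C1-C6. The structures are the gas-phase ones throughout, and a solvent model is laid on them in single-point calculations; a barrier is counted from the separated molecules; one level serves throughout, B3LYP-D3(BJ)/def2-SVP, and the energies are electronic. The barrier of this step is 2.7 kcal/mol in the gas phase, 5.0 kcal/mol in a conductor-like polarizable continuum model of acetonitrile; the shift with the change of medium is +2.3 kcal/mol. In the class as counted, 1,540 steps, the shift of the barrier has +1.6 kcal/mol as its median and +0.8 kcal/mol to +3.0 kcal/mol as the span of eight in ten; this step is one of the counted; it lies within that span. For a further step that belongs to this class, to get the barrier in the conductor-like model of acetonitrile, add 1.6 kcal/mol to the one in the gas phase, the margin being 1.4 kcal/mol, the span's greatest distance from the median; what the margin covers is the shift's spread among the counted steps, not a model's error; more than half of the median shift is margin here (1.4 kcal/mol of 1.6 kcal/mol): the direction carries to a further step, the size much less so. Taking this step as the case, 2.7 kcal/mol plus 1.6 kcal/mol is 4.3 kcal/mol; the barrier computed in the conductor-like model of acetonitrile is 5.0 kcal/mol, so that 0.7 kcal/mol lies between the two, inside the margin; the barrier in the gas phase, left as it is, lies 2.3 kcal/mol from the value computed in the conductor-like model of acetonitrile.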